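The forecaster could see the two drawn structures, the list of bonds that change, and the method by which the answer was to be obtained; it could see no energy, no distance and no bond order. The reactant `C[N:5]1C[C:4](O)=[C:6](O)[C:9]1=[O:1]` is a five-membered ring in which N5 carries a methyl group and is bonded to the carbonyl carbon C9. C9 is joined to C6, and C6 to C4 by a double bond, each of these two carbons bearing a hydroxyl group. A methylene group closes the ring between C4 and N5. In the product `C[N:5]1C[C@@:4]1(O)[C:6](O)=[C:9]=[O:1]` the nitrogen sits in a three-membered ring made of N5, the methylene carbon and C4, and the chain C6, C9, O1 hangs from C4 as a cumulated unit. Written with labels, the step is `C[N:5]1C[C:4](O)=[C:6](O)[C:9]1=[O:1]>>C[N:5]1C[C@@:4]1(O)[C:6](O)=[C:9]=[O:1]`. Two bonds are exchanged at nitrogen: N5-C4 forms and N5-C9 breaks. C6-C4 drops to a single bond, and C9-C6 rises to a double bond. The reacting atoms N5, C4, C6 and C9 make up a ring of four atoms at the transition state.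

From these structures the forecaster reasoned that the nitrogen would have to give up its conjugation with the carbonyl group in order to swing toward C4. The forecaster argued that everything given up was valuable and that everything obtained in return was costly. It reasoned that the lone pair on N5 should be a poor nucleophile toward C4, since the forecaster thought it partly tied up by the neighbouring carbonyl group. The forecaster concluded that the step should be strongly endothermic and that its barrier should be large. The forecaster inferred that the transition state would be late and would look like the product. It therefore expected N5-C4 to be already short, not far above its length in the small ring. It expected N5-C9 to be stretched well beyond an intact bond of its kind.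

The geometry comes before the energies. The calculation locates a saddle point with a single imaginary frequency of 381i cm-1, and it gives 1.74 Å for N5-C4 and 1.67 Å for N5-C9 at the transition state. For reference, the end points show N5-C9 at 1.37 Å at the reactant end of the path and N5-C4 at 1.45 Å at the product end of the path. How far each bond has changed is a matter of bond orders, and bond orders are Wiberg bond orders in the IAO basis and charges are IAO charges, at B3LYP-D3(BJ)/def2-SVP. The calculation gives N5-C4 with a bond order of 0.56 at the transition state and N5-C9 with a bond order of 0.64. In terms of progress, on average the two forming and breaking bonds stand at 52% of their change in bond order. The calculation also finds that along the path the bonds change in one stage, with a synchronicity of 0.88 at the transition state.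

The height of the saddle point is the remaining question, and here barriers are counted from the minimum at the reactant end of the path; unless something else is named they are given in electronic energy, in the gas phase, at ωB97M-V/def2-TZVP//B3LYP-D3(BJ)/def2-SVP. The calculation gives a barrier of 79.8 kcal/mol in electronic energy above the minimum at the reactant end of the path at ωB97M-V/def2-TZVP//B3LYP-D3(BJ)/def2-SVP in the gas phase. For the step as a whole it gives a reaction energy of 64.9 kcal/mol in electronic energy between the minima at the two ends of the path at ωB97M-V/def2-TZVP//B3LYP-D3(BJ)/def2-SVP in the gas phase.

The verdicts can now be taken item by item. On the forming bond, the blind forecast of 1.75 Å for N5-C4 at the transition state came out 0.01 Å too long, which counts as a hit. On the breaking bond, the forecast of 2.05 Å for N5-C9 came out 0.38 Å too long. On the place of the saddle point along the path, the blind forecast that the transition state would be late does not hold: the transition state is central. On the energy, the blind forecast of 52.0 kcal/mol for the barrier in electronic energy above the minimum at the reactant end of the path at ωB97M-V/def2-TZVP//B3LYP-D3(BJ)/def2-SVP in the gas phase came out 27.8 kcal/mol too low.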